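Two bonds are at stake in `CO[C:2](=[CH2:6])[O:1][CH2:7][C:4]#[C:3]c1ccc(C#N)cc1>>CO[C:2]([CH2:6][C:3](c1ccc(C#N)cc1)=[C:4]=[CH2:7])=[O:1]`: C6-C3 has to form and O1-C7 has to break. Look at what those labels join. In the reactant, C2 carries a methoxy group, O1 and a double bond to the methylene end C6. From O1 the chain runs through the methylene C7 to C4, and C4 is triple-bonded to C3, which holds the benzene ring with its cyano group. The step drawn here, read from left to right, is a propargyl Claisen-type [3,3]-sigmatropic rearrangement to an allene.

What else has to change in the drawing? C2-O1 rises to a double bond, which gives the carbonyl of the ester in the product. C7-C4 rises to a double bond as well. C6-C2 drops to a single bond. C4-C3, drawn triple on the left, is drawn double on the right. At the saddle point the reacting atoms form a ring of six atoms: C6, C2, O1, C7, C4 and C3.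

The saddle point and the minima on both sides were optimised at B3LYP-D3(BJ)/def2-SVP. Each other level here, B3LYP/6-31G(d) and M06-2X/6-311+G(d,p), is a single point on those geometries. So you have two open questions. How high is the barrier at each level? And how far does the number move from one level to another?

A word on the bookkeeping before any number: energies are given in electronic energy at B3LYP-D3(BJ)/def2-SVP in the gas phase and a barrier is counted from the reactant at its lowest located minimum, unless something else is named.

Take the shifts in the order of the names. In electronic energy in the gas phase, the change from B3LYP-D3(BJ)/def2-SVP to B3LYP/6-31G(d)//B3LYP-D3(BJ)/def2-SVP moves the barrier, counted from the reactant at its lowest located minimum, by 0.5 kcal/mol: the two values count as about the same. Now the next name: in electronic energy in the gas phase, the change from B3LYP-D3(BJ)/def2-SVP to M06-2X/6-311+G(d,p)//B3LYP-D3(BJ)/def2-SVP raises the barrier, counted from the reactant at its lowest located minimum, by 4.9 kcal/mol.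

Where, then, do the barriers themselves stand? Level after level on the same structures (the saddle point and the minima on both sides, from B3LYP-D3(BJ)/def2-SVP), the barrier in electronic energy above the reactant at its lowest located minimum in the gas phase reads 22.4 kcal/mol at B3LYP-D3(BJ)/def2-SVP, 22.9 kcal/mol at B3LYP/6-31G(d) and 27.3 kcal/mol at M06-2X/6-311+G(d,p).

What about the energy between the two ends of the step? For the reactant and the allene product, the calculation finds a -39.6 kcal/mol reaction energy in electronic energy between the reactant and the product, each at its lowest located minimum at B3LYP-D3(BJ)/def2-SVP in the gas phase. Next comes a -38.5 kcal/mol reaction energy in electronic energy between the reactant and the product, each at its lowest located minimum at B3LYP/6-31G(d)//B3LYP-D3(BJ)/def2-SVP in the gas phase. The third value is a -36.7 kcal/mol reaction energy in electronic energy between the reactant and the product, each at its lowest located minimum at M06-2X/6-311+G(d,p)//B3LYP-D3(BJ)/def2-SVP in the gas phase.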